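The bonds to be made and broken carry their atom labels in the drawn reaction: `C[c:5]1[n:2][n:4][cH:1][n:8][n:3]1.FC(F)(F)C(F)(F)[CH:11]=[CH2:6]>>C[C@@:5]12[N:2]=[N:4][C@@H:1]([N:8]=[N:3]1)[CH2:6][C@H:11]2C(F)(F)C(F)(F)F`. The step drawn here, read from left to right, is a Diels-Alder reaction of an azine with an alkene.

Two bonds have to be made, C5-C11 and C1-C6, and none of the drawn bonds breaks outright. The azine, `C[c:5]1[n:2][n:4][cH:1][n:8][n:3]1`, is a tetrazine: a six-membered ring running C5, N2, N4, C1, N8, N3 and back to C5. C5 carries a methyl group and C1 carries a hydrogen, and a pair of ring nitrogens lies between these two carbons on either side. The alkene, `[CH2:6]=[CH:11]C(F)(F)C(F)(F)F`, has one carbon-carbon double bond, C11-C6. C6 is the methylene end, with two hydrogens. C11 has one hydrogen and the pentafluoroethyl group.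

The new bonds join the two ring carbons to the two alkene carbons. The methyl-bearing C5 bonds to C11, the carbon with the fluorinated chain, and the hydrogen-bearing C1 bonds to the methylene end, C6. C11-C6 drops to a single bond. In the azine ring, C5-N3, C5-N2, N8-C1 and N4-C1 each drop to a single bond, while N3-N8 and N2-N4 each rise to a double bond.

The product, `C[C@:5]12[N:2]=[N:4][C@H:1]([CH2:6][C@H:11]1C(F)(F)C(F)(F)F)[N:8]=[N:3]2`, is a bicycle with C5 and C1 as its bridgeheads and three bridges of two atoms each between them: two nitrogen-nitrogen double bonds and one saturated two-carbon bridge. All four nitrogens stay in it, and each bridgehead now has four single bonds.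

In this class two molecules meet at the saddle point; level, geometries and harmonic frequencies: B3LYP-D3(BJ)/def2-SVP, gas phase; both barriers count from the separated molecules. Zero-point energy is what a molecule's vibrations keep at absolute zero; a barrier takes in its change from starting point to saddle point. A correction of +1.9 kcal/mol leads from 11.8 kcal/mol in electronic energy to 13.7 kcal/mol with zero-point energy. 223 reactions of the class are counted: their median correction is +1.8 kcal/mol, and four of five run from +1.5 kcal/mol to +2.1 kcal/mol. What to try on a further reaction of the class: add 1.8 kcal/mol, allow a margin of 0.3 kcal/mol; at least four cases in five stayed inside that. This reaction's own sum, 13.6 kcal/mol, misses the computed 13.7 kcal/mol by 0.1 kcal/mol: inside the margin.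

How often such an estimate holds was counted on some computed cases of the class; for further cases it may hold less often.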